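The diazo compound `COC(=O)[C:2](C)=[N+:3]=[N-:6]` carries a methyl group and an ester group on C2, with N3 bonded to C2 and N6 at the end of the chain. Its partner in the (methoxycarbonyl)methyl member is the terminal alkyne `COC(=O)CC[C:4]#[CH:8]`, and its partner in the 3-furyl member is the terminal alkyne `c1cc(C[C:4]#[CH:8])co1`. In each alkyne C8 bears a hydrogen and C4 bears a methylene group. Drawn in full, the two reactions are `COC(=O)[C:2](C)=[N+:3]=[N-:6].COC(=O)CC[C:4]#[CH:8]>>COC(=O)CC[C:4]1=[CH:8][C@:2](C)(C(=O)OC)[N:3]=[N:6]1` and `COC(=O)[C:2](C)=[N+:3]=[N-:6].c1cc(C[C:4]#[CH:8])co1>>COC(=O)[C@@:2]1(C)[N:3]=[N:6][C:4](Cc2ccoc2)=[CH:8]1`. C2-C8 and N6-C4 form, and a ring of five atoms closes through C2, N3, N6, C4 and C8. C2-N3 drops to a single bond, and C8-C4 ends as a double bond.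

The one change lies on the methylene attached to C4. One member has a (methoxycarbonyl)methyl group at that position, and the other has a 3-furyl group. The varied group stands not on a reacting atom but on a neighbour of one, with a methylene between it and C4.

The forecaster reasoned that at least one saturated carbon would insulate the varied group from the triple bond. It reasoned that the group could act only through weak inductive pull and through space. Each alkyne should behave as an ordinary alkyl-substituted terminal alkyne, and the electronic match with the diazo partner should be the same in both members. The forecaster thought that the inductive pulls of the ester group and the furan ring would be of similar size. A through-space attraction between the furan ring and the diazo unit might give the 3-furyl member a marginally lower barrier. The forecaster concluded that the two barriers would be about the same.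

What follows is electronic energy at ωB97M-V/def2-TZVP on geometries from B3LYP-D3(BJ)/def2-SVP in the gas phase, with each barrier counted from the separated molecules, wherever nothing else is named. The blind forecast that the two barriers would come out about the same does not hold: the barrier in electronic energy above the separated molecules at ωB97M-V/def2-TZVP//B3LYP-D3(BJ)/def2-SVP in the gas phase for the (methoxycarbonyl)methyl member, 18.2 kcal/mol, is higher than that for the 3-furyl member, 17.0 kcal/mol. On the size of the difference, the blind forecast of 0.4 kcal/mol for the gap between the two barriers in electronic energy above the separated molecules at ωB97M-V/def2-TZVP//B3LYP-D3(BJ)/def2-SVP in the gas phase came out 0.8 kcal/mol too small. Read from one member to the other, the barrier in electronic energy above the separated molecules at ωB97M-V/def2-TZVP//B3LYP-D3(BJ)/def2-SVP in the gas phase of the 3-furyl member lies 1.2 kcal/mol below that of the (methoxycarbonyl)methyl member.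

In the transition state of each member the reacting atoms form a ring of five atoms, and the carbonyl group on C2 is s-trans. The charges are IAO charges and the bond orders are of Wiberg's kind, in the IAO basis, at B3LYP-D3(BJ)/def2-SVP. How far have C2-C8 and N6-C4 come, and what charges sit on C2, N6, C8 and C4? The two members are about the same in the mean share of their change in bond order that the two forming bonds have made, the charge on C2, the charge on N6, the charge on C8, the charge on C4 and the synchronicity, all at the transition state. Along the path, the transition state is early in both members.

Where does each step end? The reaction energy in electronic energy between the separate, relaxed molecules of the two sides at ωB97M-V/def2-TZVP//B3LYP-D3(BJ)/def2-SVP in the gas phase for the 3-furyl member, -50.5 kcal/mol, is lower than that for the (methoxycarbonyl)methyl member, -49.4 kcal/mol. For the method that supplied the geometries, the barrier in electronic energy above the separated molecules at B3LYP-D3(BJ)/def2-SVP in the gas phase for the (methoxycarbonyl)methyl member, 12.9 kcal/mol, and that for the 3-furyl member, 13.1 kcal/mol, are about the same.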